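What sits on the reacting atoms of `F[C:3]F.C[Si](C)(C)[C:5](C)=[CH2:1]>>C[Si](C)(C)[C@@:5]1(C)[C:3](F)(F)[CH2:1]1`? C3 bears two fluorine atoms, C5 bears a methyl group and a trimethylsilyl group, the latter joined through silicon, and C1 bears two hydrogens.

As drawn, from left to right, this step is an addition of a singlet carbene to an alkene (cyclopropanation).

What are the two molecules on the left? `F[C:3]F` is difluorocarbene, in which C3 has only its two bonds to fluorine. `[CH2:1]=[C:5](C)[Si](C)(C)C` is an alkene whose double bond, C1-C5, joins a methylene end at C1 to C5, a carbon with no hydrogen on it.

What is the molecule on the right? `C[C@@:5]1([Si](C)(C)C)[CH2:1][C:3]1(F)F` is a cyclopropane, and its ring consists of the three carbons C1, C3 and C5. C1 is the ring's methylene carbon, and C3 is its difluorinated carbon.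

Which bonds are new and which are gone? Two bonds form, C3-C1 and C3-C5, both at the carbene carbon. No atom leaves its partner and no bond breaks outright: C1-C5 drops to a single bond.

What does the product make of C3 and C5? C3 has four bonds there. C5 has four different neighbours, the methyl carbon, silicon, C1 and C3, and the product is drawn with one definite configuration at this centre.

The geometries come from B3LYP-D3(BJ)/def2-SVP and stay the same at both levels; the energies are electronic, in the gas phase; reaction energies are differences between the separate, relaxed molecules of the two sides.

This step's reaction energy reads -58.4 kcal/mol at B3LYP-D3(BJ)/def2-SVP and -49.1 kcal/mol at B3LYP-D3(BJ)/def2-TZVP: the reaction energy shifts by +9.3 kcal/mol.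

Within the class, over 153 counted steps, the median shift is +9.4 kcal/mol and eight of ten fall between +8.7 kcal/mol and +10.1 kcal/mol; among those counted, this step lies inside that span.

On a further step of the class, add 9.4 kcal/mol to its reaction energy at B3LYP-D3(BJ)/def2-SVP to estimate the one at B3LYP-D3(BJ)/def2-TZVP; 0.7 kcal/mol is the margin (how far that span reaches from its median); what the margin covers is the shift's spread among the counted steps, not the error of either level.

This step by the rule: -58.4 kcal/mol plus 9.4 kcal/mol comes to -49.0 kcal/mol, where B3LYP-D3(BJ)/def2-TZVP gives -49.1 kcal/mol; the difference, 0.1 kcal/mol, is inside the margin; the rule aside, 9.3 kcal/mol separates the value at B3LYP-D3(BJ)/def2-SVP from the value at B3LYP-D3(BJ)/def2-TZVP.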